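`[H]/[N:5]=[CH:1]/[N:3](N)[NH:6]C.[OH2:7]`

The imine nitrogen N5 carries one hydrogen and is double-bonded to C1, which holds a single hydrogen and is joined to N3. N3 bears an amino group and is bonded to N6, and N6 bears a hydrogen and a methyl group. The partner is water, with O7 and H7 as its reacting atoms. The reaction as drawn is `[H]/[N:5]=[CH:1]/[N:3](N)[NH:6]C.[OH2:7]>>C[NH:6][OH:7].N/[N:3]=[CH:1]/[NH2:5]`. The bonds N5-H7 and N6-O7 form, O7-H7 and N6-N3 break, C1-N3 rises to a double bond and N5-C1 drops to a single bond. As drawn, the products have O7 on N6 and the former H7 on N5, and the amino group stays on N3. The reacting atoms form a ring of six atoms at the transition state.

The forecaster reasoned that N5 was the most basic site and that water was a poor nucleophile toward N6. It expected protonation at N5 to weaken N6-N3, so the change at N5-H7 should precede the change at N6-N3. The forecaster thought the amino group on N3 would help N6-N3 let go once N5 carried the proton. The forecaster judged that water was weakly acidic and that nitrogen-nitrogen cleavage at a saturated nitrogen would be costly. These costs should set the height of the barrier. The transition state should sit near the middle of the path. The forecaster pictured two stages, with the proton transfer in the first and the N6-N3 rupture and N6-O7 formation in the second.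

Unless something else is named, an energy here is an electronic energy at B3LYP-D3(BJ)/def2-SVP in the gas phase, and a barrier is counted from the complex of the two partners. Throughout, the bond orders are of Wiberg's kind, in the IAO basis. Where does the transition state lie? The transition state lies at 51% of the stretch of the path in which the bonds change. With an eye on N5-H7 and N6-N3, at 51% of the stretch of the path in which the bonds change the electronic energy at B3LYP-D3(BJ)/def2-SVP in the gas phase is 77.3 kcal/mol above the complex of the two partners, with N5-H7 at 1.10 Å (bond order 0.69), N6-O7 at 2.10 Å (0.41), O7-H7 at 1.60 Å (0.21), N6-N3 at 1.97 Å (0.43). The blind forecast that the transition state would be central does not hold: the four forming and breaking bonds have made 65% of their change in bond order at the transition state, on average: by that measure (under 40% early, over 60% late) it is late; where it lies on the way, in per cent of the stretch, is another measure. As to the profile, the blind forecast that the path would run in two stages does not hold: the path has a single stage.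

How high is this saddle point? The climb comes to an 83.4 kcal/mol barrier in electronic energy above the complex of the two partners at ωB97M-V/def2-TZVP//B3LYP-D3(BJ)/def2-SVP in the gas phase. Beside it stands a 77.3 kcal/mol barrier in electronic energy above the complex of the two partners at B3LYP-D3(BJ)/def2-SVP in the gas phase. The blind forecast of 44.0 kcal/mol for the barrier in electronic energy above the complex of the two partners at B3LYP-D3(BJ)/def2-SVP in the gas phase lies 33.3 kcal/mol under the calculated value.

In what order do the four bonds change? Along the path N6-O7 lags behind N5-H7. For the two bonds to H7, along the path N5-H7 and O7-H7 change together. The blind forecast that N5-H7 would change before N6-N3 along the path has the numbers leaning its way: the bond orders at the transition state put N5-H7 ahead, though the lead is not wide enough on every measure for a firm call.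

Turning to N6-O7 and N6-N3, at 98% of the stretch of the path in which the bonds change the electronic energy at B3LYP-D3(BJ)/def2-SVP in the gas phase is 62.2 kcal/mol above the complex of the two partners, with N5-H7 at 1.02 Å (bond order 0.82), N6-O7 at 1.70 Å (0.83), O7-H7 at 1.83 Å (0.08), N6-N3 at 2.26 Å (0.10). The point at 98% of that stretch is not the path's end: its energy stands 40.6 kcal/mol above the minimum at the product end of the path. The step has a reaction energy of 21.6 kcal/mol in electronic energy between the minima at the two ends of the path at B3LYP-D3(BJ)/def2-SVP in the gas phase.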